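`C[N@+:6](c1ccco1)([CH2:4][C:2]#[CH:1])[O-:3]>>C[N:6](c1ccco1)[O:3][CH:1]=[C:2]=[CH2:4]`

`C[N@@+:6](c1ccccc1)([CH2:4][C:2]#[CH:1])[O-:3]>>C[N:6](c1ccccc1)[O:3][CH:1]=[C:2]=[CH2:4]`

Each of the two reactions drawn here, read from left to right, is a [2,3] shift of propargylamine N-oxides to O-allenyl hydroxylamines.

The single change in how the atoms are joined between the two structures is the ring on N6: a 2-furyl group in the 2-furyl member, a phenyl group in the phenyl member. In each reactant, N6 carries a formal positive charge and four groups: that ring, a methyl group, the oxide oxygen O3 with its formal negative charge, and a propargyl chain. This chain runs from the methylene carbon C4 through C2 to the terminal alkyne carbon C1. The 2-furyl group is a five-membered ring with one oxygen, joined to N6 through the carbon next to that oxygen; the phenyl group is a six-membered ring of carbons. In both members, C1-O3 forms and C4-N6 breaks. C2-C4 rises to a double bond, and C1-C2, triple in the reactant, is double in the product. The changed group sits directly on N6, an atom that loses a bond. Each product is a neutral hydroxylamine: N6 keeps its ring and methyl group and stays bonded to O3, and O3 carries an allene running from C1 through C2 to the terminal methylene C4.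

The two barriers have the same kind of zero: the reactant at its lowest located minimum; the geometries come from B3LYP-D3(BJ)/def2-SVP for both levels; all barriers here are electronic energies in the gas phase; at 1.0 kcal/mol or less a gap counts as too close to call. At M06-2X/def2-TZVP one finds a barrier of 22.2 kcal/mol for the 2-furyl member and of 23.8 kcal/mol for the phenyl member; the 2-furyl member's is the lower by 1.6 kcal/mol. The 2-furyl member comes to a barrier of 21.1 kcal/mol at ωB97M-V/def2-TZVP, the phenyl member to one of 22.6 kcal/mol; the gap is 1.5 kcal/mol, and the lower barrier is the 2-furyl member's. Between M06-2X/def2-TZVP and ωB97M-V/def2-TZVP the two barriers move by -1.1 kcal/mol (the 2-furyl member) and -1.2 kcal/mol (the phenyl member); taken as the phenyl member's barrier less the 2-furyl member's, the gap is +1.6 kcal/mol at M06-2X/def2-TZVP and +1.5 kcal/mol at ωB97M-V/def2-TZVP, a move of 0.1 kcal/mol. Among 46 counted pairs that 36 reactions of the class form, a gap moves by 0.2 kcal/mol in the median where a barrier moves by 1.4 kcal/mol (sizes alone), and by 0.3 kcal/mol or less in eight pairs of ten; of the 22 pairs with a called gap at M06-2X/def2-TZVP the order is the same at ωB97M-V/def2-TZVP for 18, the other way round for none and too close to call for 4; the class's count takes in this pair too. Should a further pair of this class come up, take the gap at M06-2X/def2-TZVP as the estimate of the gap at ωB97M-V/def2-TZVP, usually to within 0.3 kcal/mol; a single barrier is another matter: its median move, 1.4 kcal/mol, is at least twice the gap's, 0.2 kcal/mol; none of these numbers says how accurate either level is. This pair's gap moves by 0.1 kcal/mol, within the allowance of 0.3 kcal/mol; the 2-furyl member has the lower barrier at M06-2X/def2-TZVP and at ωB97M-V/def2-TZVP alike: the order holds.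

How often such an estimate holds was counted on some computed cases of the class; for further cases it may hold less often.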